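Two bonds have to be made in `CC(C)[C:6]#[N+:7][O-:1].COC[CH:9]=[CH2:5]>>COC[C@@H:9]1[C:6](C(C)C)=[N:7][O:1][CH2:5]1`: C6-C9 forms and O1-C5 forms. No bond has to be broken outright, yet two multiple bonds give up order: C9-C5 drops to a single bond and C6-N7 drops to a double bond. The structures show where these changes come from. The nitrile oxide `CC(C)[C:6]#[N+:7][O-:1]` offers a chain of three atoms, C6, N7 and O1. C6 carries an isopropyl group and is triply bonded to N7, which bears a formal positive charge, while O1 at the other end bears a formal negative charge. The alkene `[CH2:5]=[CH:9]COC` offers a double bond with two ends: C9 carries the methoxymethyl group, and C5 is a methylene end. Each end of the chain joins one end of the alkene, C6 with C9 and O1 with C5, so the two molecules become one ring. The product `COC[C@H:9]1[CH2:5][O:1][N:7]=[C:6]1C(C)C` holds a five-membered ring that runs C9, C5, O1, N7, C6 and back to C9. In it, C6 is doubly bonded to N7, O1 links N7 to the methylene carbon C5, and no atom bears a formal charge. N7-O1 is drawn as a single bond on both sides of the arrow. The isopropyl group and the methoxymethyl group come through the step with their own bonds as drawn. Every drawn change therefore lies among five atoms. At the transition state the reacting atoms form a ring of five atoms, C6, C9, C5, O1 and N7. How high is this saddle point?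

Each number in a solvent rests on single points at the gas-phase geometries, in electronic energy at B3LYP-D3(BJ)/def2-SVP, and is set against the gas phase; the barrier is counted from the complex of the two partners; up to 0.5 kcal/mol counts as about the same. For the closing of the ring, the calculation finds a barrier of 16.7 kcal/mol in the gas phase. Acetonitrile raises the barrier by 0.7 kcal/mol in the conductor-like model and raises it by 0.6 kcal/mol in SMD. The isopropyl group on C6 and the methoxymethyl group on C9 stand outside the ring as drawn. Toluene raises the barrier by 0.4 kcal/mol in the conductor-like model and raises it by 0.6 kcal/mol in SMD: the first counts as about the same as in the gas phase. C9 is the one stereocentre of the product as drawn. Acetonitrile and toluene leave the barrier about where the other does, 0.3 kcal/mol apart, both in the conductor-like model. The charges are IAO charges. The labelled atoms are the five atoms of the drawn ring, C6, N7 and O1 from the nitrile oxide and C9 and C5 from the alkene; at them C6-C9 forms, O1-C5 forms, C9-C5 drops to a single bond and C6-N7 drops to a double bond. At the transition state the labelled atoms bear 0.17 e less charge, signs aside, than at the reactant end of the path. Take 100 steps computed alike whose labelled atoms bear over 0.10 e less charge, signs aside, at the transition state: acetonitrile in the conductor-like model lowers the barrier in 31 of them, leaves it about the same in 36 and raises it in 33; this step is among the 33 with the higher barrier; in SMD acetonitrile raises this step's barrier.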